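Start with the groups on the nickel in the step you asked about: `[Ni:6]([Cl:5])(<-[C:4]1N(C(C)C)C=CN1C(C)C)[CH2:2][CH2:3]c1c(C(N)=O)ccc(c1)-c1cnccc1>>[NiH:6]<-1(<-[CH:3](=[CH2:2]1)c1cc(ccc1C(N)=O)-c1cccnc1)(<-[C:4]1N(C=CN1C(C)C)C(C)C)[Cl:5]`. The ligands of Ni6 at the start include a diisopropyl imidazolylidene carbene and chloride. Beside them sits an alkyl chain, bonded to Ni6 through C2, and its C3 carries an aryl ring with an amide and a pyridine ring. The step is a beta-hydride elimination at nickel. As drawn, Ni6-H3 forms, and C3-H3 breaks; C3 joins Ni6 as part of the bound alkene. The drawing omits it, but at the start H3 and C3 are already held by Ni6, an agostic contact. The origin of both geometries and energies is OrbMol v2 (a neural network potential). At the start C2 stands across Ni6 from C4, at the end the former H3 from Cl5; rearranged forms were left out.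

The forecaster was given the structures, the type of step, the method and a remark on the start, but no number. The forecaster reasoned that H3 needed no large rotation or ligand loss to reach Ni6, with much of the approach already paid for, and this pointed to a small barrier for a first-row metal with a weakened bond. It took the strongly donating carbene opposite C2 to leave the nickel-alkyl bond long and weak, and it judged the seat opposite the weakly donating chloride a comfortable one for the incoming hydride, with the alkene held somewhat weakly opposite the carbene. It counted C3 as benzylic, which eased the breaking of C3-H3 and gave the new alkene conjugation with the aryl ring, though the ortho amide seemed likely to twist that ring and limit the gain. The electron-poor ring, it thought, made the alkene a reasonable acceptor from nickel. It judged that trading a carbon-hydrogen sigma bond and a carbon-nickel bond for a nickel-hydride bond and a side-on pi bond was mildly uphill, the agostic start being well stabilised. From that it expected a fairly late saddle point, with Ni6-H3 already short, near a hydride distance but a little longer.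

Now to your question: how much energy does the move of H3 onto the metal cost? Take the energies first, then the lengths. OrbMol v2 approximates ωB97M-V/def2-TZVPD; a small network trained at this level on like steps corrected the electronic energies. All three points were computed with paired spins, as a singlet. Barriers count from the starting form, in gas-phase electronic energy, unless noted. The answer to your question is a 4.2 kcal/mol barrier in electronic energy. A single initial conformer underlies the barrier. The guess for the barrier in electronic energy, 6.0 kcal/mol, was 1.8 kcal/mol too high. The calculation also gives 3.0 kcal/mol as the free energy of activation at 298 K and one atmosphere (low modes after Grimme). The thermal terms come from the uncorrected potential. The second minimum sits 2.5 kcal/mol above the first in electronic energy. For the end minus the start in electronic energy the forecast stood at 3.0 kcal/mol, 0.5 kcal/mol too high. In free energy at 298 K, the end minus the start is 1.1 kcal/mol. In one direction, forward or back, the barrier is near the error of the method. The electronic energies include no zero-point energy, and a hydrogen moves in this step.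

Turn now to the lengths, beginning with the bond that forms. Ni6-H3 is 1.68 Å at the start, 1.44 Å at the saddle and 1.44 Å at the end. For Ni6-H3 at the saddle the forecast stood at 1.48 Å, 0.04 Å too long. Then look at C3 and its contacts. C3-H3 is 1.19 Å at the start. Ni6-C3 is 2.15 Å at the start. The saddle-point length of C3-H3 is left out, as the method fixes it less well. Follow the chain and the neighbouring groups next. Ni6-C2 passes from 1.88 Å at the start to 2.01 Å in the transition state. At the saddle point C2-C3 measures 1.39 Å; it is 1.49 Å at the start and 1.36 Å at the end. At the saddle point Ni6-C4 is 1.91 Å; it is 1.99 Å at the start and 1.86 Å at the end. Ni6-Cl5 runs from 2.18 Å at the start to 2.24 Å in the transition structure and to 2.27 Å at the end. The earlier and later steps of the cycle were not calculated.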